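A: Which groups sit next to the metal in this step? `c1ccc(-c2cn([C@H]3CCC[C:4](=[O:3])C3)nn2)cc1.[MnH:5]<-1<-2(<-[NH:6](CC[P:8]2(C)C)CC[P:1]1(C)C)(<-[C-]#[O+])<-[C-]#[O+]>>[Mn+:5]<-1<-2(<-[C-]#[O+])(<-[P:1](C)(C)CC[NH:6]1CC[P:8]2(C)C)<-[C-]#[O+].c1ccc(-c2cn([C@H]3CCC[C@@H:4]([O-:3])C3)nn2)cc1`

B: The ligands on Mn5 at the start include two carbon monoxide ligands and an amine pincer with two dimethylphosphino arms. In the drawing an arrow marks a bond for which the ligand gives both electrons.

A: H5 sits on Mn5 as the hydride, and H6 sits on N6 in the middle of the pincer. The partner is a ketone in a six-membered ring, with C4 bonded to O3 and a nitrogen-rich ring bearing a phenyl group further round.

B: At the start the two molecules form one complex.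

A: What happens in the step?

B: What happens here is the shift of a hydride from a pincer complex of manganese to a carbonyl group, as far as the ion pair. As drawn, C4-H5 forms while Mn5-H5 breaks. In the drawn end, Mn5 carries a positive charge and O3 a negative one.

A: The energies and structures were taken from a neural network potential named OrbMol v2. The complex was taken as a singlet at all three points.

B: The forecaster had the structures, the type of step, the method and a remark on the start, but no number. The forecaster reasoned that the phosphine arms and the amine pushed density onto the metal and made H5 fairly basic, while the two carbon monoxide ligands withdrew density and steadied the cation left behind (a mistake, as withdrawing density destabilises the cation relative to the neutral hydride complex), so H5 should leave with reasonable ease. It judged the ketone at C4 only mildly activated by the nitrogen-rich ring and saw little hindrance to the approach of H5. It took charge separation in the gas phase as the main issue, and it expected H6 on the amine to hold the growing alkoxide at O3 and keep the ion pair together, with minor help from the nitrogen-rich ring and from the oxygen near the empty site on the cationic metal. It therefore expected a moderately uphill step to a shallow ion pair, with the barrier only a little above the product, as the start was a pre-organised minimum. It reasoned that an uphill step implied a late saddle point, with H5 well advanced toward C4 and the bond from the metal to H5 well stretched.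

A: What did the calculation find for the moving hydride?

B: At the transition state C4-H5 comes to 1.68 Å. Mn5-H5 is 1.72 Å at the transition state.

A: Set against these, the guess of 1.55 Å for C4-H5 at the saddle turned out 0.13 Å too short. The guess for Mn5-H5 in the transition state, 1.82 Å, lay 0.10 Å too long.

B: O3···H6 stands at 1.77 Å at the saddle. N6-H6 stands at 1.03 Å at the saddle. O3-C4 stands at 1.25 Å in the transition state.

A: And the pincer donors?

B: Mn5-N6 is 2.14 Å at the saddle point. Mn5-P8 is 2.26 Å at the transition state. Mn5-P1 measures 2.25 Å at the transition state. No bond lengths are given for the start and the end, as too few were checked.

A: What becomes of the two hydrogens in the product form?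

B: At the end H5 still bridges to Mn5, though the drawing shows no bond. H6 stays on N6, and at the end it holds O3 in an ion pair, and its own move was not followed.

A: And the energies?

B: OrbMol v2 aims to copy ωB97M-V/def2-TZVPD; a small network trained at that level on like steps corrected the electronic energies. Zero-point energy is left out of the electronic energies, while a hydrogen moves in this step.

A: What is the barrier?

B: Numbers mean gas-phase electronic energy, counted from the first minimum. The step crosses a saddle point 7.7 kcal/mol above the start. The barrier counts from a single conformer and arrangement of the partners, and a lower one may exist.

A: And the end of the step?

B: The end lies 2.0 kcal/mol above the start, and the product form faces a barrier of 5.7 kcal/mol for the way back.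

A: How did the forecaster do on the energies?

B: On the barrier the forecaster offered 15.0 kcal/mol, which is 7.3 kcal/mol too high. On end minus start the forecaster named 8.0 kcal/mol, which is 6.0 kcal/mol too high.

A: Just this step of the cycle was calculated.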